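In `CCC[C:4]1=[CH:1][CH2:3][C:5](C)=[CH:6][CH2:7]1>>CCC[c:4]1[cH:1][cH:3][c:5](C)[cH:6][cH:7]1.[H][H]`, the methyl-bearing carbon C5 is bonded to the reacting carbon C3, and the propyl-bearing carbon C4 is bonded to the reacting carbon C7. The step drawn here, read from left to right, is a loss of dihydrogen from a cyclohexa-1,4-diene to an arene. The reactant is a six-membered carbon ring with its double bonds at C1-C4 and C5-C6, and C1 and C6 each carry one hydrogen. C3 has C1 as its other ring neighbour, and C7 has C6. C3 and C7 stand opposite each other in the ring, and each holds two hydrogens. Two bonds break, C3-H3 and C7-H7, and one bond forms, H3-H7, which gives dihydrogen as one of the two products. C3 and C7 each keep one hydrogen. The other product is the arene, in which every ring carbon carries either one hydrogen or one substituent, and the propyl chain on C4 stands opposite the methyl group on C5. The structures are the gas-phase ones throughout, and a solvent model is laid on them in single-point calculations; the level is B3LYP-D3(BJ)/def2-SVP throughout, and the kind of energy is electronic; the zero of every barrier is the reactant at its lowest located minimum. This step has a barrier of 46.1 kcal/mol in a conductor-like polarizable continuum model of acetonitrile and one of 46.4 kcal/mol in the SMD (solvation model based on density) continuum model of acetonitrile, and the shift is +0.3 kcal/mol. Among the steps counted for the class, 117 in all, this change of model moves the barrier by +0.3 kcal/mol in the median; +0.2 kcal/mol to +0.3 kcal/mol covers eight of ten steps; this step is one of the counted; it lies at the upper edge of that span. As for a further step of this class, its barrier in the conductor-like model of acetonitrile plus 0.3 kcal/mol stands for the one in the SMD model of acetonitrile; the margin that goes with the estimate is 0.1 kcal/mol (so far does the span reach from its median); the margin is as wide as the shift scatters in the class and says nothing of a model's accuracy. Put to this step, the rule gives 46.1 kcal/mol plus 0.3 kcal/mol, or 46.4 kcal/mol: to the tenth the barrier computed in the SMD model of acetonitrile; had nothing been added, 0.3 kcal/mol would lie between the two.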